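I start with the drawing: `CCC/[N:7]=[C:8](\C)[N:2]=[N+:9]=[N-:5]>>CCC[n:7]1[c:8](C)[n:2][n:9][n:5]1`. A propyl chain sits on N7. A methyl group sits on C8. C8 also carries the azide group through N2, and N2, N9 and N5 are its three nitrogens. N9 bears the formal positive charge and N5 the formal negative charge. N7 is drawn double-bonded to C8, and C8-N2 is drawn single. So N7, C8, N2, N9 and N5 make an open chain, with N7 at one end and N5 at the other. The new bond is N7-N5, and it joins those two ends. The product has a five-membered ring of four nitrogens and one carbon. The propyl chain stays on its nitrogen, and the methyl group stays on its carbon.

The step drawn here, read from left to right, is an azide-tetrazole ring closure.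

Now I have my questions. How high is the barrier to this closure? How far does that number differ from level to level? What separates the two sides in energy?

I fix the setting next. The saddle point and the minima on both sides were optimised at B3LYP-D3(BJ)/def2-SVP in the gas phase. Every other level I use is a single point on those geometries. Unless something else is named, an energy here is an electronic energy at B3LYP-D3(BJ)/def2-SVP in the gas phase, and a barrier is counted from the reactant at its lowest located minimum.

I order the other levels by their names. I take the shifts before the barriers themselves, and I begin with the change of basis set.

In electronic energy in the gas phase, the change from B3LYP-D3(BJ)/def2-SVP to B3LYP/6-31G(d)//B3LYP-D3(BJ)/def2-SVP lowers the barrier, counted from the reactant at its lowest located minimum, by 1.6 kcal/mol (this shift includes the effect of dropping the dispersion correction).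

Next I ask what the dispersion term does at the geometry's own level. At B3LYP-D3(BJ)/def2-SVP, in electronic energy, the D3(BJ) dispersion term moves the barrier, counted from the reactant at its lowest located minimum, by 0.6 kcal/mol, which counts as about the same.

That leaves the last name on my list. In electronic energy in the gas phase, the change from B3LYP-D3(BJ)/def2-SVP to ωB97X-D/6-311+G(d,p)//B3LYP-D3(BJ)/def2-SVP moves the barrier, counted from the reactant at its lowest located minimum, by 0.5 kcal/mol, which counts as about the same.

Now I write down the barriers, beginning from home. The step has a barrier of 14.2 kcal/mol in electronic energy above the reactant at its lowest located minimum at B3LYP-D3(BJ)/def2-SVP in the gas phase. I move to the next name and note a barrier of 12.5 kcal/mol in electronic energy above the reactant at its lowest located minimum at B3LYP/6-31G(d)//B3LYP-D3(BJ)/def2-SVP in the gas phase. The third entry on my list is a barrier of 14.7 kcal/mol in electronic energy above the reactant at its lowest located minimum at B3LYP/def2-SVP//B3LYP-D3(BJ)/def2-SVP in the gas phase. I close the barriers with a barrier of 14.6 kcal/mol in electronic energy above the reactant at its lowest located minimum at ωB97X-D/6-311+G(d,p)//B3LYP-D3(BJ)/def2-SVP in the gas phase.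

I turn to the two sides, open chain and closed ring, and keep the same order of levels. The step has a reaction energy in electronic energy between the separate, relaxed molecules of the two sides at B3LYP-D3(BJ)/def2-SVP in the gas phase that comes to -17.5 kcal/mol. My next entry is a reaction energy in electronic energy between the separate, relaxed molecules of the two sides at B3LYP/6-31G(d)//B3LYP-D3(BJ)/def2-SVP in the gas phase that comes to -19.2 kcal/mol. The third entry is a reaction energy in electronic energy between the separate, relaxed molecules of the two sides at B3LYP/def2-SVP//B3LYP-D3(BJ)/def2-SVP in the gas phase that comes to -15.9 kcal/mol. I finish the list with a reaction energy in electronic energy between the separate, relaxed molecules of the two sides at ωB97X-D/6-311+G(d,p)//B3LYP-D3(BJ)/def2-SVP in the gas phase that comes to -23.1 kcal/mol.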